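Which bonds have to be made, and which ones broken, in `C=CC[N+:8](=[CH2:7])[O-:3].CO[C:9]#[CH:6]>>C=CC[N:8]1[CH2:7][C:9](OC)=[CH:6][O:3]1`?

As drawn, from left to right, this step is a 1,3-dipolar cycloaddition of a nitrone to an alkyne. Two bonds have to be made, C7-C9 and O3-C6. Nothing is broken outright as drawn, and two of the existing bonds lose order. Take the two molecules one at a time.

The nitrone `C=CC[N+:8](=[CH2:7])[O-:3]` has a double bond between N8 and the methylene carbon C7. N8 carries the formal positive charge and an allyl group, and it is bonded to O3, which carries the formal negative charge. The alkyne `CO[C:9]#[CH:6]` has a triple bond between C9 and C6. C9 bears a methoxy group through that group's oxygen, and C6 is the terminal carbon, with one hydrogen.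

Now pair the atoms. C7 of the nitrone bonds to C9, the alkyne carbon with the methoxy group, and O3 bonds to the terminal carbon C6. C7-N8 drops to a single bond, and C9-C6 drops to a double bond. N8-O3 is drawn as a single bond on both sides of the arrow, and so is the bond from N8 to the allyl group, whose own double bond stands unchanged. At the saddle point the reacting atoms form a ring of five atoms.

The product `C=CC[N:8]1[CH2:7][C:9](OC)=[CH:6][O:3]1` is built around a new five-membered ring, closed through C7-C9 and O3-C6. The formal charges are gone: N8 is neutral and keeps its allyl group, C7 is a methylene carbon between N8 and C9, C9 keeps its methoxy group, and C6 keeps its hydrogen and now bears O3.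

Geometries from B3LYP-D3(BJ)/def2-SVP; on them electronic energies in the gas phase, barriers from the separated molecules. -6.3 kcal/mol: by so much this step's barrier moves from B3LYP/def2-SVP, 14.9 kcal/mol, to B3LYP-D3(BJ)/def2-SVP, 8.6 kcal/mol. Its class, 194 steps computed alike, has a median of -7.7 kcal/mol for that change, with eight of ten from -9.1 kcal/mol to -6.1 kcal/mol: this step lies inside that span. Add the class's median to a barrier at B3LYP/def2-SVP: in eight of ten or more of these steps the sum lay within 1.6 kcal/mol of the barrier at B3LYP-D3(BJ)/def2-SVP; on a next step of the class allow for as much. For this step too the sum came within the allowance: 7.2 kcal/mol, 1.4 kcal/mol from its barrier at B3LYP-D3(BJ)/def2-SVP; with nothing added the two barriers lie 6.3 kcal/mol apart; this step is one of the 194 steps counted.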